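Start with what the forecaster could see, and what it could not. It had the drawing, the bonds that change, the level, the medium and the question. Every number of the calculation stayed hidden from it, and you should read the first part of this case in the same position.

Here is the drawing: `FC(F)[CH2:7][OH:8].C/[N:4]=[CH:9]/CC(F)F>>FC(F)[CH:7]=[O:8].C[NH:4][CH2:9]CC(F)F`. As drawn, from left to right, this step is an uncatalysed transfer of two hydrogens from an alcohol to an imine. Partner A is `[OH:8][CH2:7]C(F)F`, which bears O8, H7, C7 and H8, and partner B is `C/[N:4]=[CH:9]/CC(F)F`, which bears N4 and C9.

What can you read straight off these structures? On partner A, C7 carries H7 and a hydroxyl group whose hydrogen is H8, and C7 also bears a difluoromethyl group. On partner B, N4 carries a methyl group, and C9 carries a difluoroethyl chain. H7-C7 and O8-H8 break, while H7-C9 and H8-N4 form. C7-O8 rises to a double bond, and C9-N4 drops to a single bond.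

So what did the forecaster make of this? The forecaster reasoned that the missing catalyst would tell on the barrier. It reasoned that the difluoromethyl group on C7 would make H7 less hydridic, and it expected the developing carbonyl to be less stabilised. Both effects should push the barrier up. The forecaster argued that the difluoroethyl chain on C9 would help hydride acceptance, but it thought that the same chain would slightly hinder protonation of N4. The methyl group on N4 was thought to assist proton uptake mildly. The forecaster concluded that the barrier should stand at one definite figure.

And the shape of the saddle point? The forecaster reasoned that the proton transfer to N4 should run ahead of the hydride shift. It expected H8-N4 to be fairly short already, and it expected H7-C7 to be clearly stretched. The forecaster pictured both hydrogens about midway, and it concluded that the transition state would be central.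

Now to the calculation, and one convention before any energy: the setting, unless another is named: electronic energy with zero-point energy, ωB97M-V/def2-TZVP//B3LYP-D3(BJ)/def2-SVP, the gas phase, with a barrier measured from the separated molecules.

What does the step cost from end to end? The computed answer is a reaction energy that comes to 3.0 kcal/mol between the separate, relaxed molecules of the two sides, in electronic energy with zero-point energy at ωB97M-V/def2-TZVP//B3LYP-D3(BJ)/def2-SVP in the gas phase.

Next, what goes into the climb? Split the saddle point into its two partners, and the 75.3 kcal/mol of electronic energy to distort partner A, the 11.4 kcal/mol of electronic energy to distort partner B and the electronic interaction energy of -69.6 kcal/mol between them add up to the barrier of 17.1 kcal/mol in electronic energy above the separated molecules at B3LYP-D3(BJ)/def2-SVP in the gas phase. Compare the two partners directly: the electronic distortion energy of partner B at B3LYP-D3(BJ)/def2-SVP in the gas phase, 11.4 kcal/mol, is smaller than that of partner A, 75.3 kcal/mol.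

Does the medium touch this? Going from the gas phase to the SMD (solvation model based on density) continuum model of acetonitrile at B3LYP-D3(BJ)/def2-SVP, in electronic energy, moves the barrier, counted from the separated molecules, by 0.2 kcal/mol: the two values count as about the same. Take the other solvent as well. Going from the gas phase to the SMD (solvation model based on density) continuum model of toluene at B3LYP-D3(BJ)/def2-SVP, in electronic energy, moves the barrier, counted from the separated molecules, by 0.2 kcal/mol: the two values count as about the same.

How high is the barrier, then, and what does the level do to it? Level after level on the same structures (the saddle point and the minima on both sides, from B3LYP-D3(BJ)/def2-SVP), the barrier in electronic energy with zero-point energy above the separated molecules in the gas phase reads 15.7 kcal/mol at B3LYP-D3(BJ)/def2-SVP, 24.7 kcal/mol at B3LYP/6-31G(d), 17.9 kcal/mol at B3LYP-D3(BJ)/6-31G(d), 15.1 kcal/mol at PBE0-D3(BJ)/def2-SVP and 28.4 kcal/mol at ωB97M-V/def2-TZVP. The blind forecast of 35.0 kcal/mol for the barrier in electronic energy with zero-point energy above the separated molecules at ωB97M-V/def2-TZVP//B3LYP-D3(BJ)/def2-SVP in the gas phase turned out 6.6 kcal/mol too high.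

Now the geometry, bond by bond. For the new bond on nitrogen, the computed structures give an H8-N4 distance of 1.02 Å at the product end of the path and an H8-N4 distance of 1.10 Å at the transition state. The forecast of 1.20 Å for H8-N4 turned out 0.10 Å too long, which counts as a hit.

For the bond that C7 gives up, the optimised geometry has an H7-C7 distance of 1.11 Å at the reactant end of the path and an H7-C7 distance of 1.26 Å at the transition state. The forecast of 1.35 Å for H7-C7 turned out 0.09 Å too long, which counts as a hit. The two remaining bonds complete the set, with an H7-C9 distance of 1.55 Å and an O8-H8 distance of 1.47 Å.

Before you ask about charge and bond order, a word on their meaning: the charges are IAO charges and the bond orders are of Wiberg's kind, in the IAO basis, at B3LYP-D3(BJ)/def2-SVP. Look at the orbitals of the separate molecules: the gap from the HOMO of partner B to the LUMO of partner A at B3LYP-D3(BJ)/def2-SVP, 8.4 eV, is larger than the gap from the HOMO of partner A to the LUMO of partner B at B3LYP-D3(BJ)/def2-SVP, 7.6 eV. Now follow the charge: partner A has taken up 0.09 e of charge at the transition state, and partner B has given up 0.09 e of charge at the transition state.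

How far has each bond come? On the forming side, the bond order of H8-N4 at the transition state, 0.67, is larger than that of H7-C9, 0.31. On the breaking side, the bond order of O8-H8 at the transition state, 0.22, is smaller than that of H7-C7, 0.60. Counted as progress, H8-N4 stands at 70% of its change in bond order at the transition state, and O8-H8 stands at 71% of its change in bond order. For H7, H7-C7 stands at 36% of its change in bond order, and H7-C9 stands at 34% of its change in bond order. The average closes the set: the four forming and breaking bonds have made 53% of their change in bond order on average. The blind forecast that the transition state would be central holds: the saddle point is central.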